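`CCCc1ccc(/[C:7]([N:8]=[N+:2]=[N-:1])=[N:5]\C)cc1`

A phenyl ring with a propyl chain at its para position and an azide chain both sit on C7, and a methyl group sits on N5, in the step `CCCc1ccc(/[C:7]([N:8]=[N+:2]=[N-:1])=[N:5]\C)cc1>>CCCc1ccc(-[c:7]2[n:8][n:2][n:1][n:5]2C)cc1`. As drawn, from left to right, this step is an azide-tetrazole ring closure. One molecule stands on each side, and both sides hold the same atoms. The left-hand molecule is open-chain. Its C7 carries the aryl group, a double bond to N5 and a single bond to N8. The azide chain runs from C7 through N8 and N2 to N1, with a formal positive charge on N2 and a formal negative charge on N1. N5 has two bonded neighbours, C7 and the methyl carbon, and N1 has one, N2. The right-hand molecule is a tetrazole: a five-membered ring of C7, N8, N2, N1 and N5, made up of one carbon and four nitrogens, and it carries no formal charges. N5-N1 is the one new bond; it joins the methyl-bearing nitrogen to the end nitrogen of the azide chain and closes the ring. No connection between two atoms is gone. Written with alternating single and double bonds, the ring has a changed bonding pattern at C7 and N8: N5-C7 drops to a single bond, C7-N8 rises to a double bond and N8-N2 drops to a single bond. On the product side, the aryl group on C7 and the methyl group on N5 stand on adjacent ring atoms, and N8, N2 and N1 carry no substituent. The geometries come from B3LYP-D3(BJ)/def2-SVP and stay the same at both levels; the comparison is of electronic energies in the gas phase; reaction energies are differences between the reactant and the product, each at its lowest located minimum. This step's reaction energy is -18.2 kcal/mol at B3LYP-D3(BJ)/def2-SVP and -23.6 kcal/mol at ωB97M-V/def2-TZVP, a shift of -5.4 kcal/mol. Over 401 counted steps of this class, shifts run from -6.2 kcal/mol to -5.1 kcal/mol in eight cases of ten, with a median of -5.7 kcal/mol; this step is among those counted and lies inside that span. As to a further step of the class, the reaction energy at ωB97M-V/def2-TZVP is estimated as the one at B3LYP-D3(BJ)/def2-SVP less 5.7 kcal/mol, usually to within 0.6 kcal/mol (how far that span reaches from its median); what the margin covers is the shift's spread among the counted steps, not the error of either level. For this step the rule yields -18.2 kcal/mol less 5.7 kcal/mol, that is -23.9 kcal/mol, where ωB97M-V/def2-TZVP gives -23.6 kcal/mol; the difference, 0.3 kcal/mol, is inside the margin.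

How often such an estimate holds was counted on some computed cases of the class; for further cases it may hold less often.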